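The forecaster saw two drawn structures, the list of bonds that change, and the name of the method. It saw no energy, no length and no optimised geometry. The reactant is `[C-]#[N+]C1(C)CC1CO` and the product is `CC1(C#N)CC1CO`; with labels on the reacting atoms the step reads `C[C:6]1([N+:9]#[C-:7])CC1CO>>C[C:6]1([C:7]#[N:9])CC1CO`.

What do the drawings say by themselves? C6 is a ring carbon of a three-membered ring. It carries a methyl group and, in the reactant, the isocyano group through N9. A neighbouring ring carbon bears a hydroxymethyl group. In the product the same two-atom unit is attached through C7. C6-N9 breaks and C6-C7 forms, while C7 and N9 stay joined to each other on both sides of the arrow.

How would the two-atom unit turn round? The forecaster pictured a shift of C6 across the unit, with C6 bridging it from the side in a triangular arrangement. It reasoned that C6 should then lie at nearly equal distance from C7 and N9, with a slight bias toward the nitrogen that it is leaving. Both changing bonds were expected to be stretched beyond an ordinary single bond.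

How high should the climb be? The forecaster reasoned that positive charge would build up on C6 in the bridged arrangement. It thought that a ring carbon with three carbon neighbours should stabilise such charge, and, mistakenly, that the bent bonds of the small ring would help as well; in fact they stabilise positive charge on a carbon attached to the ring, not on a ring carbon such as C6. The hydroxymethyl group was thought to be too remote to matter. The forecaster concluded that the barrier should come out under that of a simple primary alkyl isocyanide.

Where on the path would the saddle point lie? The forecaster judged that the bridged geometry should be intermediate between the two ends, and its guess was a central transition state.

Now the calculation, beginning with the geometry. The starting structure has C6-N9 at 1.41 Å at the reactant end of the path, and the nitrile at the other end has C6-C7 at 1.45 Å at the product end of the path. Between them, the path has a single stage, and the saddle point carries a single imaginary frequency of 434i cm-1.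

What is the distance from C6 to the carbon end of the unit? The optimised saddle point has C6-C7 at 1.72 Å at the transition state. The forecast of 1.85 Å for C6-C7 came out 0.13 Å too long, which counts as a hit.

And the distance to the nitrogen end? In the same structure one finds C6-N9 at 1.86 Å. On this second length, the forecast of 1.80 Å for C6-N9 came out 0.06 Å too short, which counts as a hit. The guess of a slight bias toward the nitrogen did not hold, however: C6 lies nearer to C7 than to N9.

Which of the two stretches carries the motion over the top? In the calculation, C6-N9 makes up 79% of the stretching of the two forming and breaking bonds in the imaginary mode, and C6-C7 makes up 21% of the stretching of the two forming and breaking bonds in the imaginary mode.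

How much bonding is left in the triangle? A convention comes in here: by bond order is meant the Wiberg bond order in the IAO basis, by charge the IAO charge, at B3LYP-D3(BJ)/def2-SVP. The saddle point shows a C6-C7 bond order of 0.61 at the transition state and a C6-N9 bond order of 0.41. Set against the two end points, C6-C7 has covered 57% of the way to its product bond order, and C6-N9 has covered 61% of the way to its product bond order. For the pair, on average the two forming and breaking bonds stand at 59% of their change in bond order. As to the place of the saddle point on the path, the blind forecast that the transition state would be central holds: the transition state is central.

What does the step cost and what does it give back? A word on the energies: what follows is electronic energy at ωB97M-V/def2-TZVP on geometries from B3LYP-D3(BJ)/def2-SVP in the gas phase wherever nothing else is named, with each barrier counted from the minimum at the reactant end of the path. Across the whole step the calculation finds a -20.0 kcal/mol reaction energy in electronic energy between the minima at the two ends of the path at ωB97M-V/def2-TZVP//B3LYP-D3(BJ)/def2-SVP in the gas phase. The way over the bridged structure has a barrier in electronic energy above the minimum at the reactant end of the path at ωB97M-V/def2-TZVP//B3LYP-D3(BJ)/def2-SVP in the gas phase that comes to 39.3 kcal/mol. The blind forecast of 36.0 kcal/mol for the barrier in electronic energy above the minimum at the reactant end of the path at ωB97M-V/def2-TZVP//B3LYP-D3(BJ)/def2-SVP in the gas phase came out 3.3 kcal/mol too low.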